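`[H]/[N:8]=[CH:5]\[C:9](O)=[C:6](/N)O`

Four atoms, C5, C6, C9 and N8, make up the ring at the saddle point in which the bonds of this step change: `[H]/[N:8]=[CH:5]\[C:9](O)=[C:6](/N)O>>N[C@@:6]1(O)[C@H:5]2[NH:8][C@:9]21O`. This step is classed by the bonds that change in it: a carbon-carbon bond forms, a carbon-nitrogen bond forms, a carbon-carbon double bond becomes a single bond and a carbon-nitrogen double bond becomes a single bond; the other members are steps that start from one molecule, taken from a public data set and computed anew, that share this pattern. Of a structure only the changing bonds, and which of them have an atom in common, decide on membership; 9 non-hydrogen atoms is the largest member's size.

The reactant is a single open-chain molecule whose backbone runs N8, C5, C9, C6. It holds two double bonds, one between N8 and C5 and the other between C9 and C6, with a single bond linking C5 to C9. N8 bears one hydrogen, and C5 bears one hydrogen as well. C9 carries a hydroxyl group. C6, at the carbon end of the chain, carries an amino group and a hydroxyl group on the same atom. Two bonds form in this step, and each joins an end of the chain to the atom next but one along it. C6-C5 forms at the carbon end. C9-N8 forms at the nitrogen end. C6-C9 drops to a single bond, and C5-N8 drops to a single bond. The product has two three-membered rings, one of C5, C6 and C9 and the other of C5, N8 and C9, with C5 and C9 common to both. Each of the three ring carbons now bears four single bonds, and N8 bears its hydrogen and two ring bonds.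

One level throughout, B3LYP-D3(BJ)/def2-SVP, gas phase, geometries and harmonic frequencies included; in this class one molecule passes through the saddle point; each barrier is taken from the minimum at the reactant end of the path. To the electronic barrier is added the change in zero-point energy, the energy that a molecule's vibrations keep even at absolute zero. A correction of -1.4 kcal/mol leads from this step's barrier of 82.0 kcal/mol in electronic energy to 80.6 kcal/mol with zero-point energy. Among 77 steps of this class the correction runs from -2.8 kcal/mol to -0.5 kcal/mol in four cases of five, with -1.9 kcal/mol as its median; the step told here lies inside that range. To estimate a further step of this class, take 1.9 kcal/mol off its electronic barrier and expect to be within 1.4 kcal/mol, as for at least four in five counted steps. On this step the rule predicts 80.1 kcal/mol, the calculation finds 80.6 kcal/mol, 0.5 kcal/mol away, inside the margin.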